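I start with what is drawn. The first molecule is `CO[c:5]1o[cH:1][cH:6][cH:3]1`, a five-membered ring with one oxygen in it. C5 carries a methoxy group and sits next to the ring oxygen. C1 sits on the other side of that oxygen and carries only hydrogen. C3 and C6 lie between them. The second molecule is `C/[CH:9]=[CH:7]/C#N`. Its double bond is C7-C9. C7 carries the cyano group, C9 carries a methyl group, and the two groups are trans.

Now the product, `CO[C@@:5]12O[C@@H:1]([CH:6]=[CH:3]1)[C@H:9](C)[C@H:7]2C#N`. C5 is joined to C7, and C1 is joined to C9. So two bonds form: C5-C7 forms and C1-C9 forms. C5-C3 drops to a single bond. C6-C1 drops to a single bond. C7-C9 drops to a single bond. C3-C6 rises to a double bond. The ring oxygen ends up as a bridge between C5 and C1. The carbon with the methoxy group meets the carbon with the cyano group.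

At the saddle point the reacting atoms form a ring of six atoms, and the approach is endo. The saddle point and the minima on both sides were optimised at B3LYP-D3(BJ)/def2-SVP. Every other level is a single point on those geometries.

What do I want to know? How high is the barrier at the level of the geometries? What does each other level do to it? I need a convention before any energy: what follows is electronic energy at B3LYP-D3(BJ)/def2-SVP in the gas phase wherever nothing else is named, with each barrier counted from the separated molecules.

I take the shifts in order of the names. I keep the functional and change the basis set: in electronic energy in the gas phase, the change from B3LYP-D3(BJ)/def2-SVP to B3LYP-D3(BJ)/def2-TZVP//B3LYP-D3(BJ)/def2-SVP raises the barrier, counted from the separated molecules, by 3.6 kcal/mol. Next level: in electronic energy in the gas phase, the change from B3LYP-D3(BJ)/def2-SVP to M06-2X/def2-TZVP//B3LYP-D3(BJ)/def2-SVP raises the barrier, counted from the separated molecules, by 4.2 kcal/mol. Then the next one in the list: in electronic energy in the gas phase, the change from B3LYP-D3(BJ)/def2-SVP to PBE0-D3(BJ)/def2-SVP//B3LYP-D3(BJ)/def2-SVP lowers the barrier, counted from the separated molecules, by 3.5 kcal/mol. Next, in electronic energy in the gas phase, the change from B3LYP-D3(BJ)/def2-SVP to ωB97M-V/def2-TZVP//B3LYP-D3(BJ)/def2-SVP raises the barrier, counted from the separated molecules, by 3.7 kcal/mol. And the remaining one: in electronic energy in the gas phase, the change from B3LYP-D3(BJ)/def2-SVP to ωB97X-D/def2-SVP//B3LYP-D3(BJ)/def2-SVP raises the barrier, counted from the separated molecules, by 2.0 kcal/mol.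

Now the barriers themselves, in the same order. For this saddle point, the barrier in electronic energy above the separated molecules in the gas phase, always with the saddle point and the minima on both sides as optimised at B3LYP-D3(BJ)/def2-SVP, comes to 14.0 kcal/mol at B3LYP-D3(BJ)/def2-SVP, 17.6 kcal/mol at B3LYP-D3(BJ)/def2-TZVP, 18.2 kcal/mol at M06-2X/def2-TZVP, 10.5 kcal/mol at PBE0-D3(BJ)/def2-SVP, 17.7 kcal/mol at ωB97M-V/def2-TZVP and 16.0 kcal/mol at ωB97X-D/def2-SVP.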